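Question: for the step below, what barrier and reaction energy does each level of theory give, and how far does each barrier stand from that of the level used for the geometry?

The structures as drawn are `COC(=O)[CH:6]=[N+:8]=[N-:5].c1ccc([N:9]=[C:3]=[S:1])cc1>>COC(=O)[C@@H:6]1[N:8]=[N:5]/[C:3](=[N:9]\c2ccccc2)[S:1]1`. On the left, C6 carries a hydrogen and the ester group and is bonded to N8, which bears a formal positive charge. N8 is bonded to the end atom N5, which bears a formal negative charge. In the other molecule, C3 stands between S1 and N9, and N9 carries the phenyl ring. The new bonds are C6-S1 and N5-C3. C6-N8 drops to a single bond, and S1-C3 drops to a single bond. The product holds a five-membered ring of C6, N8, N5, C3 and S1, with N9 outside that ring on C3.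

As drawn, from left to right, this step is a 1,3-dipolar cycloaddition of a diazo compound to an isothiocyanate. This way round at the carbon-sulfur double bond is one of several ways in which these two partners could add: at either double bond of the isothiocyanate group, and either way round at each; calculation alone does not settle which way such partners take in an experiment.

The saddle point and the minima on both sides were optimised at B3LYP-D3(BJ)/def2-SVP in the gas phase, and every other level here is a single point on those geometries. At the saddle point, five of the six labelled atoms form a ring, and a bond that changes only in its computed order, C3-N9, lies outside it.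

What height does each level give for this saddle point? Energies are given in electronic energy at B3LYP-D3(BJ)/def2-SVP in the gas phase, unless something else is named, and a barrier is counted from the separated molecules. The geometry's own level gives a 27.5 kcal/mol barrier at B3LYP-D3(BJ)/def2-SVP in the gas phase, in electronic energy, above the separated molecules. The first single point supplies a 33.1 kcal/mol barrier at B3LYP/6-31G(d)//B3LYP-D3(BJ)/def2-SVP in the gas phase, in electronic energy, above the separated molecules. The second comes out as a 29.7 kcal/mol barrier at B3LYP-D3(BJ)/def2-TZVP//B3LYP-D3(BJ)/def2-SVP in the gas phase, in electronic energy, above the separated molecules. The third yields a 33.6 kcal/mol barrier at M06-2X/def2-TZVP//B3LYP-D3(BJ)/def2-SVP in the gas phase, in electronic energy, above the separated molecules. The fourth provides a 34.1 kcal/mol barrier at ωB97X-D/def2-TZVP//B3LYP-D3(BJ)/def2-SVP in the gas phase, in electronic energy, above the separated molecules.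

What do the same levels give for the two ends of the step? The geometry's own level has a -2.0 kcal/mol reaction energy at B3LYP-D3(BJ)/def2-SVP in the gas phase, in electronic energy, between the separate, relaxed molecules of the two sides. The first single point supplies a 1.6 kcal/mol reaction energy at B3LYP/6-31G(d)//B3LYP-D3(BJ)/def2-SVP in the gas phase, in electronic energy, between the separate, relaxed molecules of the two sides. The second comes out as a 0.6 kcal/mol reaction energy at B3LYP-D3(BJ)/def2-TZVP//B3LYP-D3(BJ)/def2-SVP in the gas phase, in electronic energy, between the separate, relaxed molecules of the two sides. The third yields a -2.2 kcal/mol reaction energy at M06-2X/def2-TZVP//B3LYP-D3(BJ)/def2-SVP in the gas phase, in electronic energy, between the separate, relaxed molecules of the two sides. The fourth provides a -2.8 kcal/mol reaction energy at ωB97X-D/def2-TZVP//B3LYP-D3(BJ)/def2-SVP in the gas phase, in electronic energy, between the separate, relaxed molecules of the two sides.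

How far does each single point stand from the geometry's own level? Set against B3LYP-D3(BJ)/def2-SVP, B3LYP/6-31G(d)//B3LYP-D3(BJ)/def2-SVP raises the barrier, counted from the separated molecules, by 5.6 kcal/mol, both in electronic energy in the gas phase. In the same order, set against B3LYP-D3(BJ)/def2-SVP, B3LYP-D3(BJ)/def2-TZVP//B3LYP-D3(BJ)/def2-SVP raises the barrier, counted from the separated molecules, by 2.2 kcal/mol, both in electronic energy in the gas phase. Next, set against B3LYP-D3(BJ)/def2-SVP, M06-2X/def2-TZVP//B3LYP-D3(BJ)/def2-SVP raises the barrier, counted from the separated molecules, by 6.1 kcal/mol, both in electronic energy in the gas phase. Finally, set against B3LYP-D3(BJ)/def2-SVP, ωB97X-D/def2-TZVP//B3LYP-D3(BJ)/def2-SVP raises the barrier, counted from the separated molecules, by 6.6 kcal/mol, both in electronic energy in the gas phase.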